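In the alkene `[CH2:4]=[C:10](C)C(=O)N(C)C`, C10 carries a methyl group and the carbonyl carbon of a dimethylamide group, while C4 is an unsubstituted methylene end. The partner `C[C:6](=[O:1])[O:2][OH:9]` is a peracid in which O9 bears H9 and is joined through O2 to the carbonyl carbon C6. To reach the epoxide `CN(C)C(=O)[C@@:10]1(C)[CH2:4][O:9]1` and the acid `C[C:6](=[O:2])[OH:1]`, C4-O9 forms and C10-O9 forms, O9-O2 breaks, and H9 passes from O9 to O1.

The forecaster reasoned that the methyl group on C10 would help the transfer of oxygen. It reasoned that the neighbouring amide carbonyl would draw density out of the double bond, though to a lesser degree than an ester or a ketone would. The forecaster judged the peracid to be an unexceptional electrophile, so it expected a barrier somewhat above that of a plain alkene of the same substitution. For the reaction energy, the forecaster argued that a weak peroxide bond and a pi bond would be traded for two carbon-oxygen single bonds. It expected a strongly negative value, trimmed slightly by the conjugation that the forecaster thought would be given up.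

A word on convention: energies are given in electronic energy at ωB97M-V/def2-TZVP//B3LYP-D3(BJ)/def2-SVP in the gas phase, unless something else is named, and a barrier is counted from the separated molecules. For the saddle point the calculation gives a 24.4 kcal/mol barrier in electronic energy above the separated molecules at ωB97M-V/def2-TZVP//B3LYP-D3(BJ)/def2-SVP in the gas phase. The blind forecast of 19.0 kcal/mol for the barrier in electronic energy above the separated molecules at ωB97M-V/def2-TZVP//B3LYP-D3(BJ)/def2-SVP in the gas phase lies 5.4 kcal/mol under the calculated value. As for the two sides of the step, the blind forecast of -52.0 kcal/mol for the reaction energy in electronic energy between the separate, relaxed molecules of the two sides at ωB97M-V/def2-TZVP//B3LYP-D3(BJ)/def2-SVP in the gas phase lies 1.6 kcal/mol under the calculated value and counts as a hit.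

The same saddle point can be quoted in other kinds of energy. With the vibrational ground level included, going from electronic energy to electronic energy with zero-point energy at B3LYP-D3(BJ)/def2-SVP in the gas phase moves the barrier, counted from the separated molecules, by 0.2 kcal/mol, which counts as about the same. With the thermal terms of the enthalpy, going from electronic energy to enthalpy at B3LYP-D3(BJ)/def2-SVP in the gas phase moves the barrier, counted from the separated molecules, by 0.1 kcal/mol, which counts as about the same. The harmonic treatment yields a 35.0 kcal/mol barrier in free energy (harmonic, 1 atm) above the separated molecules at ωB97M-V/def2-TZVP//B3LYP-D3(BJ)/def2-SVP in the gas phase. With the other treatment of the low modes one obtains a 36.7 kcal/mol barrier in free energy (low modes after Grimme, 1 atm) above the separated molecules at ωB97M-V/def2-TZVP//B3LYP-D3(BJ)/def2-SVP in the gas phase. The standard state of a free energy for dissolved species is a fixed concentration of one mole per litre in place of a fixed gas pressure. Referred to that state, the computed value is a 34.8 kcal/mol barrier in free energy (low modes after Grimme, 1 M) above the separated molecules at ωB97M-V/def2-TZVP//B3LYP-D3(BJ)/def2-SVP in the gas phase.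

Turning to the level of theory, on the geometries optimised at B3LYP-D3(BJ)/def2-SVP, the saddle point's and those of the minima on both sides, the barrier in electronic energy above the separated molecules in the gas phase comes to 11.7 kcal/mol at B3LYP-D3(BJ)/def2-SVP, 13.9 kcal/mol at B3LYP-D3(BJ)/def2-TZVP, 25.8 kcal/mol at M06-2X/6-311+G(d,p), 28.3 kcal/mol at M06-2X/def2-TZVP and 24.4 kcal/mol at ωB97M-V/def2-TZVP. Against the geometry's own level, going from B3LYP-D3(BJ)/def2-SVP to B3LYP-D3(BJ)/def2-TZVP//B3LYP-D3(BJ)/def2-SVP, in electronic energy in the gas phase, raises the barrier, counted from the separated molecules, by 2.3 kcal/mol. With the other functional, going from B3LYP-D3(BJ)/def2-SVP to M06-2X/def2-TZVP//B3LYP-D3(BJ)/def2-SVP, in electronic energy in the gas phase, raises the barrier, counted from the separated molecules, by 16.6 kcal/mol. Last come the continuum media: going from the gas phase to the SMD (solvation model based on density) continuum model of acetonitrile at B3LYP-D3(BJ)/def2-SVP, in electronic energy, moves the barrier, counted from the separated molecules, by 0.3 kcal/mol, which counts as about the same. For the second medium, going from the gas phase to the SMD (solvation model based on density) continuum model of toluene at B3LYP-D3(BJ)/def2-SVP, in electronic energy, moves the barrier, counted from the separated molecules, by 0.5 kcal/mol, which counts as about the same.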